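Let us start with what we can read off the board. Here is the methyl member as drawn: `C[C:4]([CH:7]=[CH2:8])=[CH2:3].c1cc(C[CH:6]=[O:1])ccn1>>C[C:4]1=[CH:7][CH2:8][C@@H:6](Cc2ccncc2)[O:1][CH2:3]1`. On one side we have the diene, with the carbons C3, C4, C7 and C8 in a row. On the other side we have the aldehyde, with its carbon C6 and its oxygen O1, and a pyridine ring hanging on the carbon next to C6. Two bonds form, C8-C6 and C3-O1, and a ring of six atoms closes. Inside that ring C7-C4 rises to a double bond, while C8-C7, C4-C3 and C6-O1 each drop to a single bond.

The formyl member is the same drawing with one change: `[CH2:8]=[CH:7][C:4](=[CH2:3])C=O` stands in place of `[CH2:8]=[CH:7][C:4](=[CH2:3])C`. The varied group sits on C4. That atom gains no new bond of its own, but it is bonded directly to C3, which takes the oxygen.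

What would one expect from the structures alone? The forecaster reasoned that the aldehyde would accept electrons from the occupied orbital of the diene. It reasoned that a methyl group on C4 would raise that orbital and shrink the orbital gap. The forecaster expected a formyl group to do the opposite and make the diene a poorer partner. It thought that bonding at C3 would disturb the conjugation of the formyl group with C3-C4. The forecaster expected dipolar repulsion between the formyl group and the approaching O1. The forecaster concluded that the methyl member would have the lower barrier and that a clear gap would separate the two.

One convention goes on the board here: unless the sentence names something else, read every energy as electronic energy at ωB97M-V/def2-TZVP on geometries from B3LYP-D3(BJ)/def2-SVP in the gas phase and every barrier as measured from the separated molecules. The blind forecast that the methyl member would have the lower barrier does not hold: the barrier in electronic energy above the separated molecules at ωB97M-V/def2-TZVP//B3LYP-D3(BJ)/def2-SVP in the gas phase for the formyl member, 19.3 kcal/mol, is lower than that for the methyl member, 24.2 kcal/mol. As to the size of the gap, the blind forecast of 4.0 kcal/mol for the gap by which the methyl member would lie below the other, both barriers taken in electronic energy above the separated molecules at ωB97M-V/def2-TZVP//B3LYP-D3(BJ)/def2-SVP in the gas phase, came out 8.9 kcal/mol too large. For the one change at C4, the barrier in electronic energy above the separated molecules at ωB97M-V/def2-TZVP//B3LYP-D3(BJ)/def2-SVP in the gas phase of the formyl member lies 4.9 kcal/mol below that of the methyl member.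

Now we go to the two transition states and take the bonds one at a time. We need one more convention for that: bond orders are Wiberg bond orders in the IAO basis, at B3LYP-D3(BJ)/def2-SVP. We begin at C3, the atom bonded to C4, with the forming bond C3-O1. Here the share of its change in bond order that C3-O1 has made at the transition state of the formyl member, 40%, is larger than that at the transition state of the methyl member, 33%.

The other forming bond is C8-C6, at the end of the diene two bonds away from C4. The two members are about the same in the mean share of their change in bond order that the two forming bonds have made and the share of its change in bond order that C8-C6 has made, all at the transition state. Inside the methyl member, at the transition state of the methyl member, C8-C6 is further along than C3-O1.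

How evenly do the two new bonds come in? The synchronicity at the transition state of the formyl member, 0.93, is larger than that at the transition state of the methyl member, 0.81. And where along the path do we stand? The transition state is central in both members.

Where does the step end? The reaction energy in electronic energy between the separate, relaxed molecules of the two sides at ωB97M-V/def2-TZVP//B3LYP-D3(BJ)/def2-SVP in the gas phase for the formyl member, -33.0 kcal/mol, is lower than that for the methyl member, -29.9 kcal/mol.

One more pair of barriers goes on the board: the barrier in electronic energy above the separated molecules at B3LYP-D3(BJ)/def2-SVP in the gas phase for the formyl member, 12.8 kcal/mol, is lower than that for the methyl member, 17.3 kcal/mol.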